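`C[C:1](/[CH:4]=[CH:6]\N)=[C:8](/C)N`

The atoms that change their bonding are C1, C4, C6 and C8, and at the transition state they form a ring of four atoms. In `C[C:1](/[CH:4]=[CH:6]\N)=[C:8](/C)N>>C[C:1]1=[CH:4][C@@H:6](N)[C@@:8]1(C)N` the chain carries double bonds at C8-C1 and C4-C6, with a single bond C1-C4 between them. C8-C6 forms and closes the cyclobutene. C8-C1 drops to a single bond, C1-C4 rises to a double bond, and C4-C6 drops to a single bond.

What is changed? The amino member `C/[C:8](N)=[C:1](C)\[CH:4]=[CH:6]/N` carries an amino group on C6; the hydroxy member `C/[C:8](N)=[C:1](C)\[CH:4]=[CH:6]/O` carries a hydroxy group there. Everything else in the two chains is alike, including the amino group and the methyl group on C8. C6 is an end of the new bond, an atom that takes on a bond in this step.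

What has to be known? How high is each barrier? How far has C8-C6 come at each saddle point? Where does each step end?

An energy needs its convention before it is quoted: the level is ωB97M-V/def2-TZVP//B3LYP-D3(BJ)/def2-SVP in the gas phase and the energies are given in electronic energy, unless something else is named; a barrier is counted from the minimum at the reactant end of the path. On the height of the two barriers, from the amino member to the hydroxy member the barrier in electronic energy above the minimum at the reactant end of the path at ωB97M-V/def2-TZVP//B3LYP-D3(BJ)/def2-SVP in the gas phase goes up by 2.0 kcal/mol, from 47.7 kcal/mol to 49.7 kcal/mol.

The exchanged group stands on C6. The bond to ask about is C8-C6. A statement on how far a bond has come needs a definition: bond orders are Wiberg bond orders in the IAO basis, at B3LYP-D3(BJ)/def2-SVP. By that measure, the share of its change in bond order that C8-C6 has made at the transition state of the amino member, 44%, and that at the transition state of the hydroxy member, 46%, are about the same. Where does the saddle point lie along the path? The calculation finds that the transition state is central in both members.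

Where does the ring closure end in energy? For the two cyclobutenes, `CC1=C[C@@H](N)[C@@]1(C)N` and `CC1=CC(O)C1(C)N`, the reaction energy in electronic energy between the minima at the two ends of the path at ωB97M-V/def2-TZVP//B3LYP-D3(BJ)/def2-SVP in the gas phase for the amino member, 11.7 kcal/mol, is higher than that for the hydroxy member, 10.2 kcal/mol.

How do the barriers stand at the level of the geometries themselves? The amino member has a barrier of 46.1 kcal/mol in electronic energy above the minimum at the reactant end of the path at B3LYP-D3(BJ)/def2-SVP in the gas phase for the amino member. The hydroxy member has a barrier of 48.2 kcal/mol in electronic energy above the minimum at the reactant end of the path at B3LYP-D3(BJ)/def2-SVP in the gas phase for the hydroxy member.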